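I look at the reactant as drawn, `N[C:8](=O)[N:1](O)N[CH:5]=[O:7]`. N1 bears a hydroxyl group. On one side N1 is bonded to C8, a carbonyl carbon that also carries an amino group. On the other side N1 is bonded to a nitrogen with one hydrogen, and that nitrogen is bonded to C5. C5 is a formyl carbon, with one hydrogen and a double bond to O7.

Now the products. Channel 1 is written as `N[C:8](=O)[O:7][CH:5]1N[N:1]1O`. Channel 2 is written as `N[C:8](=O)[O:7][C@@H:5]1N[N:1]1O`. I go through the bonds. N1-C5 forms, and with the nitrogen between them a ring of three atoms results. C8-O7 forms. N1-C8 breaks. C5-O7 drops to a single bond. The list is identical in both channels. The reacting atoms N1, C5, O7 and C8 make a ring of four atoms at either transition state. What separates the two product drawings is only the stereo mark at C5, which is written for channel 2 and left out for channel 1. The two channels make and break the same bonds, and with the configuration at N1 left open in both, the drawings do not tell whether the products differ. The reaction gives both enantiomers, and the hand drawn cannot explain any gap between the channels' numbers.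

What would one expect from that alone? The forecaster reasoned that this is one bond reorganisation written twice. It reasoned that the two transition states would be mirror images, or diastereomers differing only in the pyramidal sense of the nitrogens. The forecaster argued that the hydroxyl and amino groups should act alike in both channels, since they would sit in the same places relative to the changing bonds. The two barriers were therefore expected to coincide, with any leftover gap expected to be tiny.

I turn to the geometries. The saddle point of the first member shows N1-C5 at 1.47 Å and C8-O7 at 1.93 Å and N1-C8 at 1.84 Å at the transition state of channel 1. The other one shows N1-C5 at 1.46 Å and C8-O7 at 1.89 Å and N1-C8 at 1.76 Å at the transition state of channel 2.

I want to know how far each bond has changed, and I fix a word for it: by bond order is meant the Wiberg bond order in the IAO basis, at B3LYP-D3(BJ)/def2-SVP on the data set's geometries. For channel 1: N1-C5 is further along than N1-C8 at the transition state of channel 1, and at the transition state of channel 1, N1-C8 is further along than C8-O7. For channel 2: N1-C5 is further along than N1-C8 at the transition state of channel 2, and at the transition state of channel 2, N1-C5 is further along than C8-O7. On what is shared: the two channels are about the same in the N1-C5 distance, the mean share of their change in bond order that the three forming and breaking bonds have made and the synchronicity, all at the transition state.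

Where do the two pictures differ? On the breaking bond: N1-C8 at the transition state of channel 1, 1.84 Å, is longer than that bond at the transition state of channel 2, 1.76 Å. On the forming bond to oxygen: C8-O7 at the transition state of channel 1, 1.93 Å, is longer than that bond at the transition state of channel 2, 1.89 Å.

Now I need energies, and a convention comes with them: unless something else is named, an energy here is an electronic energy at B3LYP-D3/TZVP in the gas phase, and a barrier is counted from the reactant as the data set optimised it on its own. The energies are the RGD1 data set's own, at B3LYP-D3/TZVP; the set assigned each saddle point to its reaction with a trained classifier and reports no path followed from any of them at a DFT level; bond orders and charges are ours, at B3LYP-D3(BJ)/def2-SVP on the data set's geometries.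

I take the two sides of the reaction as a check on the products. The calculation gives this much: the reaction energy in electronic energy at B3LYP-D3/TZVP in the gas phase (between the molecules of the two sides, each as the data set optimised it on its own) on channel 1, 30.7 kcal/mol, and that on channel 2, 30.7 kcal/mol, are about the same.

Then the heights of the two saddle points. On which of the two comes out above the other: the blind forecast that the two barriers would come out about the same does not hold for the structures computed: the barrier in electronic energy at B3LYP-D3/TZVP in the gas phase (above the reactant as the data set optimised it on its own) on channel 2, 75.7 kcal/mol, is higher than that on channel 1, 73.6 kcal/mol. Mirror images have equal energies, so these saddle points are not mirror images of each other. On the size of the difference: the blind forecast of 0.5 kcal/mol for the gap between the two barriers in electronic energy at B3LYP-D3/TZVP in the gas phase (above the reactant as the data set optimised it on its own) came out 1.6 kcal/mol too small. In the calculation, the barrier in electronic energy at B3LYP-D3/TZVP in the gas phase (above the reactant as the data set optimised it on its own) of channel 2 lies 2.1 kcal/mol above that of channel 1.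

No winner is named among these channels: the data set holds further channels from this reactant that are not told here.

Which distance at the transition state goes with the barrier in this pair?

In this pair the lower barrier in electronic energy at B3LYP-D3/TZVP in the gas phase goes with the longer N1-C8 distance at the transition state.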